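Notes to self on this step, as drawn: `C[S:9]Cc1ccoc1.C/C=C/[CH2:6][Br:8]>>C/C=C/[CH2:6][S@@+:9](C)Cc1ccoc1.[Br-:8]`.

The forecaster thought the substrate looked favourable for attack, with C6 primary and a carbon-carbon double bond right next to it. The forecaster reasoned that this double bond would delocalize the partial positive charge on C6 and lower the barrier. The forecaster judged bromide a good leaving group. The furanylmethyl group might take a little from the sulfur lone pair, but the forecaster thought the sulfur would stay an effective nucleophile. The forecaster reasoned that the move from neutral partners to an ion pair would keep the transition state in the middle of the reaction coordinate. It guessed one figure for the barrier from the encounter complex. The carbon-bromine bond should be stretched beyond its normal length, and the forming sulfur-carbon bond should be somewhat long. The forecaster concluded that the transition state would be central.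

Now back to the structures, and then to the calculation.

The step drawn here, read from left to right, is a bimolecular alkylation of a sulfide by an alkyl halide to a sulfonium salt.

Partner A is `C[S:9]Cc1ccoc1`, which bears S9, and partner B is `C/C=C/[CH2:6][Br:8]`, which bears C6 and Br8. The sulfur of the sulfide carries a methyl group and a furanylmethyl group. The bromine of the other molecule sits on a methylene end, and that methylene is joined to the double bond. In the drawn product, S9 carries three carbon groups and a formal positive charge, and Br8 stands alone as bromide. So S9-C6 forms and C6-Br8 breaks, both in the same step.

Start with the orbitals of the two separate molecules. The gap from the HOMO of partner B to the LUMO of partner A at B3LYP-D3(BJ)/ma-def2-SVP (with p functions on hydrogen), 6.8 eV, is larger than the gap from the HOMO of partner A to the LUMO of partner B at B3LYP-D3(BJ)/ma-def2-SVP (with p functions on hydrogen), 5.1 eV.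

Next, the saddle point itself, which has a single imaginary frequency of 188i cm-1 and an angle S9-C6-Br8 of 159° at the transition state. The forming bond comes with two values, S9-C6 measuring 1.86 Å at the product end of the path and S9-C6 measuring 2.73 Å at the transition state. The forecast of 2.40 Å for S9-C6 was 0.33 Å too short.

The breaking bond also has two values to compare, C6-Br8 measuring 2.03 Å at the reactant end of the path and C6-Br8 measuring 2.67 Å at the transition state. The forecast of 2.50 Å for C6-Br8 was 0.17 Å too short.

Lengths alone leave open where on the path this structure stands, so bond orders are the next thing to write down. Bond orders are Wiberg bond orders in the IAO basis and charges are IAO charges, at B3LYP-D3(BJ)/ma-def2-SVP (with p functions on hydrogen). The saddle point has an S9-C6 bond order of 0.24 at the transition state and a C6-Br8 bond order of 0.34. S9-C6 stands at 25% of its change in bond order, and C6-Br8 stands at 63% of its change in bond order. The two forming and breaking bonds have made 44% of their change in bond order on average, with a synchronicity of 0.57 at the transition state. At the transition state, S9-C6 is less advanced than C6-Br8. The blind forecast that the transition state would be central holds: the transition state is central.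

Charges need a reference point, so each atom gets its pair of values. For the leaving atom the pair is Br8 with a charge of -0.18 e at the reactant end of the path and Br8 with a charge of -0.70 e at the transition state. For the attacking atom the pair is S9 with a charge of 0.03 e at the reactant end of the path and S9 with a charge of 0.20 e at the transition state.

Now the energies, where the conventions have to be fixed. The level is PBE0-D3(BJ)/def2-TZVP//B3LYP-D3(BJ)/ma-def2-SVP (with p functions on hydrogen) in a conductor-like polarizable continuum model of acetonitrile and the energies are given in electronic energy, unless something else is named; a barrier is counted from the complex of the two partners; the geometries were optimised in that medium too.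

Distortion comes next. The electronic distortion energy of partner B at B3LYP-D3(BJ)/ma-def2-SVP (with p functions on hydrogen) in a conductor-like polarizable continuum model of acetonitrile, 12.1 kcal/mol, is larger than that of partner A, 0.1 kcal/mol. The 0.1 kcal/mol of electronic energy to distort partner A, the 12.1 kcal/mol of electronic energy to distort partner B and the electronic interaction energy of -8.9 kcal/mol between them add up to the barrier of 3.3 kcal/mol in electronic energy above the separated molecules at B3LYP-D3(BJ)/ma-def2-SVP (with p functions on hydrogen) in a conductor-like polarizable continuum model of acetonitrile. From the complex, the same step has a barrier in electronic energy above the complex of the two partners at B3LYP-D3(BJ)/ma-def2-SVP (with p functions on hydrogen) in a conductor-like polarizable continuum model of acetonitrile that comes to 7.8 kcal/mol. One caution: in a basis of this size each partner borrows the other's basis functions once the two are close, which lowers the complex and the transition state by a few kcal/mol against the separated molecules (basis-set superposition).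

As for the medium, going from the gas phase to a conductor-like polarizable continuum model of acetonitrile at B3LYP-D3(BJ)/ma-def2-SVP (with p functions on hydrogen), both on the geometries optimised in a conductor-like polarizable continuum model of acetonitrile, in electronic energy, lowers the barrier, counted from the separated molecules, by 11.3 kcal/mol.

Across the whole step, the calculation has a -11.1 kcal/mol reaction energy in electronic energy between the minima at the two ends of the path at PBE0-D3(BJ)/def2-TZVP//B3LYP-D3(BJ)/ma-def2-SVP (with p functions on hydrogen) in a conductor-like polarizable continuum model of acetonitrile.

Last comes the barrier on the conventions fixed above, with a barrier in electronic energy above the complex of the two partners at PBE0-D3(BJ)/def2-TZVP//B3LYP-D3(BJ)/ma-def2-SVP (with p functions on hydrogen) in a conductor-like polarizable continuum model of acetonitrile that comes to 12.5 kcal/mol. The blind forecast of 15.0 kcal/mol for the barrier in electronic energy above the complex of the two partners at PBE0-D3(BJ)/def2-TZVP//B3LYP-D3(BJ)/ma-def2-SVP (with p functions on hydrogen) in a conductor-like polarizable continuum model of acetonitrile was 2.5 kcal/mol too high.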